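`CO[C@@H]1[C@@H]([N+](=O)[O-])[C@H:8]2[CH:9]=[N:6][C@:1]1(C)[N:2]=[N:7]2>>CO[C@@H]1[C@@H]([N+](=O)[O-])[CH:8]=[CH:9][N:6]=[C:1]1C.[N:7]#[N:2]`

`CC[C@@H]1[C@@H]([N+](=O)[O-])[C@H:8]2[CH:9]=[N:6][C@:1]1(C)[N:2]=[N:7]2>>CC[C@@H]1[C@@H]([N+](=O)[O-])[CH:8]=[CH:9][N:6]=[C:1]1C.[N:7]#[N:2]`

Taken from left to right as drawn, each of the two reactions is a retro-Diels-Alder loss of dinitrogen from the bridged adduct of an azine and an alkene or allene.

The labelled atoms and the changes in their bonds are the same in the methoxy member and the ethyl member. The left-hand side of each reaction is one bicyclic molecule with C1 and C8 as its bridgeheads. C1 carries a methyl group and C8 a hydrogen. Three two-atom bridges link these bridgeheads: N2 and N7, N6 and C9, and two saturated ring carbons, one of which bears a nitro group and is bonded to C8. The right-hand side of each reaction is two molecules: a six-membered ring and dinitrogen. C1-N2 and N7-C8 are gone, and N2 and N7 make up the dinitrogen. N2-N7 is a double bond on the left-hand side and a triple bond on the right-hand side. C1-N6 rises to a double bond, C8-C9 rises to a double bond, and C9-N6 drops to a single bond. The one group changed is a methoxy group in the methoxy member and an ethyl group in the ethyl member. On the left-hand side it stands on the saturated ring carbon bonded to C1, next to an atom whose bonds change. On the right-hand side it stands on that same carbon, next to C1 of the new C1-N6 double bond.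

Both reaction energies are defined alike: the difference between the separate, relaxed molecules of the two sides, with the left-hand side subtracted; which member has the lower, that is the more negative, reaction energy is said only for differences above 1.0 kcal/mol; the reaction energies compared are electronic ones, from the single level B3LYP-D3(BJ)/def2-SVP; the structures of reactants and products were optimised once, in the gas phase, and both media use them.

In the gas phase, -32.0 kcal/mol is computed as the reaction energy of the methoxy member, -33.4 kcal/mol as that of the ethyl member: a difference of 1.4 kcal/mol, and the ethyl member lies lower.

In a conductor-like polarizable continuum model of toluene the reaction energy of the methoxy member is -30.6 kcal/mol and that of the ethyl member -32.7 kcal/mol: a difference of 2.1 kcal/mol, and the ethyl member lies lower.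

Subtracting the methoxy member's reaction energy from the ethyl member's gives the energy of a formal exchange: the ethyl member's reaction forwards, the methoxy member's backwards.

From the gas phase to the conductor-like model of toluene, +1.4 kcal/mol is the shift of the methoxy member's reaction energy and +0.7 kcal/mol that of the ethyl member's; the difference reads -1.4 kcal/mol in the gas phase and -2.1 kcal/mol in the conductor-like model of toluene and so changes by 0.7 kcal/mol.

Within the class (416 counted pairs from 385 reactions), a pair's difference changes by a median of 0.2 kcal/mol, against 1.3 kcal/mol for a reaction energy alone, both as sizes; in eight pairs out of ten the change is 0.4 kcal/mol or less; a lower member can be named in the gas phase in 191 pairs: in the conductor-like model of toluene the same member is lower in 179, the other in none, and the call is too close in 12; the pairs counted for the class include this pair.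

For one more pair from the class, estimate the difference in the conductor-like model of toluene by the one in the gas phase; eight times out of ten the two lie within 0.4 kcal/mol; the ranking is kept in 179 of 191 ranked pairs; single reaction energies are shifted at least twice as much, 1.3 kcal/mol against 0.2 kcal/mol in the median; the counts compare one setting with the other and give no verdict on the continuum model.

The rule, applied to this pair, misses by 0.7 kcal/mol, outside the 0.4 kcal/mol allowed; in the gas phase as in the conductor-like model of toluene, the lower reaction energy belongs to the ethyl member.

How often such an estimate holds was counted on some computed cases of the class; for further cases it may hold less often.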